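`COC(OC)[C@H:9]([CH:4]=[CH2:2])[N+:8](C)(C)[O-:3]`

Study note to self: one saddle point, several barriers. Start with the left-hand structure. C9 carries one hydrogen, the dimethoxymethyl group, the vinyl group built from C4 and C2, and the nitrogen N8. N8 carries two methyl groups and O3, with the formal plus charge on N8 and the formal minus charge on O3. Follow the chain from atom to atom: O3, N8, C9, C4, C2. That puts the oxygen at one end and the methylene end C2 at the other.

The reaction as drawn: `COC(OC)[C@H:9]([CH:4]=[CH2:2])[N+:8](C)(C)[O-:3]>>COC(OC)/[CH:9]=[CH:4]/[CH2:2][O:3][N:8](C)C`

As drawn, from left to right, this step is a [2,3]-Meisenheimer rearrangement of an allylic amine oxide.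

Reading the two sides, C2-O3 forms and C9-N8 breaks. C4-C9 rises to a double bond, and C2-C4 drops to a single bond. On the right, O3 sits between C2 and N8, and N8 still holds both methyl groups.

Open questions. How high is the barrier to this change? Which number deserves the name once the kind of energy changes? From which point does the count start? And where does the step end up?

Here the level is ωB97M-V/def2-TZVP//B3LYP-D3(BJ)/def2-SVP in the gas phase, energies are told in electronic energy and a barrier is measured from the reactant at its lowest located minimum, save where something else is named. The step faces a barrier that comes to 19.9 kcal/mol above the reactant at its lowest located minimum, in electronic energy at ωB97M-V/def2-TZVP//B3LYP-D3(BJ)/def2-SVP in the gas phase.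

Now the corrections, one term at a time. Zero-point energy is the vibrational energy a molecule keeps even in its lowest vibrational state. The step then shows a barrier that comes to 18.8 kcal/mol above the reactant at its lowest located minimum, in electronic energy with zero-point energy at ωB97M-V/def2-TZVP//B3LYP-D3(BJ)/def2-SVP in the gas phase. For a cross-check, I also want the shift on its own. At B3LYP-D3(BJ)/def2-SVP in the gas phase, electronic energy with zero-point energy in place of electronic energy lowers the barrier, counted from the reactant at its lowest located minimum, by 1.1 kcal/mol.

Enthalpy is the next term along, and here the step has a barrier that comes to 18.5 kcal/mol above the reactant at its lowest located minimum, in enthalpy at ωB97M-V/def2-TZVP//B3LYP-D3(BJ)/def2-SVP in the gas phase. At B3LYP-D3(BJ)/def2-SVP in the gas phase, enthalpy in place of electronic energy lowers the barrier, counted from the reactant at its lowest located minimum, by 1.4 kcal/mol.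

Free energy comes next, in its harmonic form, where the step has a barrier that comes to 19.5 kcal/mol above the reactant at its lowest located minimum, in free energy (harmonic, 1 atm) at ωB97M-V/def2-TZVP//B3LYP-D3(BJ)/def2-SVP in the gas phase. At B3LYP-D3(BJ)/def2-SVP in the gas phase, free energy (harmonic, 1 atm) in place of electronic energy moves the barrier, counted from the reactant at its lowest located minimum, by 0.4 kcal/mol: the two values count as about the same. The low modes get their own treatment, and the step then has a barrier that comes to 19.1 kcal/mol above the reactant at its lowest located minimum, in free energy (low modes after Grimme, 1 atm) at ωB97M-V/def2-TZVP//B3LYP-D3(BJ)/def2-SVP in the gas phase.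

That leaves the standard state. The harmonic treatment now gives a barrier that comes to 19.5 kcal/mol above the reactant at its lowest located minimum, in free energy (harmonic, 1 M) at ωB97M-V/def2-TZVP//B3LYP-D3(BJ)/def2-SVP in the gas phase. The Grimme treatment gives a barrier that comes to 19.1 kcal/mol above the reactant at its lowest located minimum, in free energy (low modes after Grimme, 1 M) at ωB97M-V/def2-TZVP//B3LYP-D3(BJ)/def2-SVP in the gas phase.

Next question: where does the count begin? Everything so far starts from the reactant at its lowest located minimum. The path itself has a minimum at its reactant end, and that is a starting point of its own. Counted from there, the step shows a barrier that comes to 15.4 kcal/mol above the minimum at the reactant end of the path, in electronic energy at ωB97M-V/def2-TZVP//B3LYP-D3(BJ)/def2-SVP in the gas phase.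

Where does the step lead?

The step has a -16.0 kcal/mol reaction energy between the minima at the two ends of the path, in electronic energy at ωB97M-V/def2-TZVP//B3LYP-D3(BJ)/def2-SVP in the gas phase.

The step shows a -19.0 kcal/mol reaction energy between the minima at the two ends of the path, in electronic energy at B3LYP-D3(BJ)/def2-SVP in the gas phase.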